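The reaction as drawn is `C1(=C(NCCC)C(=O)c2cccc(c2C1=O)/[CH:5]=[CH:7]/S(=O)(c1ccccc1)=O)C.o1[cH:9][cH:4][cH:3][cH:8]1>>[C@H:7]1([C@H:5]([C@H:8]2O[C@@H:9]1[CH:4]=[CH:3]2)c1c2c(ccc1)C(=O)C(NCCC)=C(C2=O)C)S(=O)(=O)c1ccccc1`. In the substrate, C5 and C7 are joined by a double bond; C5 is attached to the benzene ring of the fused ring system, and C7 carries the phenylsulfonyl group. In the furan, C8 and C9 are the two carbons bonded to oxygen, and C3 and C4 lie between them. The bonds C5-C8 and C7-C9 form. In the product that oxygen bridges C8 and C9, C3-C4 becomes a double bond, and C5-C7 falls to a single bond. This is a Diels-Alder reaction.

The forecaster was shown the drawings, the bonds that change, the method and the questions, and no number. It reasoned that the furan would be a poor diene because it would have to give up the stabilisation of its ring. The forecaster judged the sulfonyl group to be a moderate acceptor on the alkene. It thought that the neighbouring aryl ring would add to this pull through its carbonyl group. It reasoned that the amino group would weaken that effect by donating into the aminoquinone ring. The forecaster expected the two large substituents on the alkene to raise the barrier above that of a simple vinyl sulfone. It expected dispersion contact between the furan and the aromatic groups in the gas phase to offset part of this cost. The forecaster inferred a single estimate of the barrier from these opposing points.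

The forecaster reasoned that the sulfonyl group would polarise the alkene and make C5 the electrophilic end. It expected attack by C8 at C5 to place negative charge on C7 next to sulfur, and that charge should be well stabilised there. The forecaster judged the opposite pull of the aminoquinone ring on charge at C5 to be the weaker effect. It expected the aryl group at C5 to temper the imbalance. It thought that the sulfonyl group at C7 would keep C9 farther off. The forecaster concluded that C5-C8 would be the shorter bond at the saddle point and C7-C9 the longer one.

Both energies and geometries rest on OrbMol v2, which is a neural network potential. The potential was fitted to ωB97M-V/def2-TZVPD. Energies and geometries both include a correction from a small network taught on like steps at the potential's target DFT level. Barriers are counted from the separated molecules, as gas-phase electronic energy.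

The climb to the transition state comes out as an 18.2 kcal/mol barrier. The blind forecast of 20.0 kcal/mol for the barrier lies 1.8 kcal/mol over the calculated value. The step as a whole has a -17.0 kcal/mol reaction energy between the isolated, relaxed molecules of the two sides. The two new bonds appear in the optimised product with C5-C8 measuring 1.57 Å at the path's product end and C7-C9 measuring 1.56 Å at the product end of the path. A single initial conformer underlies the barrier.

The saddle point comes next. GFN2-xTB gave both the charges and the Wiberg bond orders. For the new bonds, the saddle point shows a bond order of 0.34 for C5-C8 in the transition structure and a bond order of 0.37 for C7-C9. The carbon-carbon bond of the alkene has a bond order of 1.43 for C5-C7. Within the furan ring, the saddle point has a bond order of 1.32 for C8-C3, a bond order of 1.55 for C3-C4 and a bond order of 1.30 for C4-C9.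

The geometry of the same structure gives C5-C8 measuring 2.14 Å at the saddle point. The forecast of 2.08 Å for C5-C8 is 0.06 Å shorter than the calculated value. The second new bond has C7-C9 at 2.11 Å at the saddle. The forecast of 2.36 Å for C7-C9 is 0.25 Å longer than the calculated value. The sulfonyl group on the alkene lies under the diene (endo), and the other approach is not told here.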